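Start with the ring as drawn, `C[C:5]1=[C:4](Cl)[CH2:7][O:9][S@:1](=O)[CH2:8]1`, and read off what stands where. You have six ring atoms: C5, C4, C7, O9, S1 and C8. C4 carries a chlorine and C5 carries a methyl group, and these two carbons share the one carbon-carbon double bond of the ring. Next to C4 stands the methylene carbon C7, which is bonded to the ring oxygen O9. Next to C5 stands the methylene carbon C8, which is bonded directly to sulfur. S1 stands between O9 and C8 and carries a second oxygen outside the ring.

What can such a ring do? Here is the change as drawn: `C[C:5]1=[C:4](Cl)[CH2:7][O:9][S@:1](=O)[CH2:8]1>>C[C:5]([C:4](Cl)=[CH2:7])=[CH2:8].O=[S:1]=[O:9]`. Two bonds break, C8-S1 and C7-O9. Look at what remains on each side of those two cuts. The four carbons C7, C4, C5 and C8 stand in a row, and they make up the skeleton of the diene, `[CH2:8]=[C:5](C)[C:4](=[CH2:7])Cl`. The chlorine and the methyl group stay on its inner carbons, and C7 and C8 become its methylene ends. Sulfur keeps O9 and the oxygen outside the ring, and leaves as sulfur dioxide, `O=[S:1]=[O:9]`. In the drawing, C4-C7 rises to a double bond and C8-C5 rises to a double bond, while C5-C4 drops to a single bond. O9-S1 rises to a double bond as well. All of this belongs to one reaction step.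

Where is the fork, then? The reactant is the same on both paths, the bonds that break are the same, and the products are the same. The two paths differ by name: one is endo, the other exo.

What would you expect from the structures alone? The forecaster pictured the oxygen outside the ring lying over the forming diene in the endo shape. It reasoned that the polarised sulfur-oxygen pi system could then interact with the diene pi cloud, and that the sulfur lone pair would stay away from the diene. The forecaster argued that the exo shape would give up this help and would push the lone pair toward the diene. The forecaster judged that the methyl group and the chlorine would change the absolute barrier and leave the difference between the paths largely alone. The forecaster expected that the endo path would have the lower barrier, and it guessed a figure for the gap.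

Time for the energies: the level is ωB97M-V/def2-TZVP//B3LYP-D3(BJ)/def2-SVP in the gas phase, the energies are given in electronic energy and a barrier is counted from the reactant at its lowest located minimum, unless something else is named. On the order of the two paths, the blind forecast that the endo path would have the lower barrier holds: the barrier in electronic energy above the reactant at its lowest located minimum at ωB97M-V/def2-TZVP//B3LYP-D3(BJ)/def2-SVP in the gas phase on the endo path, 25.6 kcal/mol, is lower than that on the exo path, 27.9 kcal/mol. The blind forecast of 2.0 kcal/mol for the gap by which the endo path would lie below the other, both barriers taken in electronic energy above the reactant at its lowest located minimum at ωB97M-V/def2-TZVP//B3LYP-D3(BJ)/def2-SVP in the gas phase, came out 0.3 kcal/mol too small, which counts as a hit.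

Set the two paths side by side, and the barrier in electronic energy above the reactant at its lowest located minimum at ωB97M-V/def2-TZVP//B3LYP-D3(BJ)/def2-SVP in the gas phase of the endo path lies 2.3 kcal/mol below that of the exo path, and the endo path is favoured over the exo path, of the paths computed. A second pair of barriers belongs here: the barrier in electronic energy above the reactant at its lowest located minimum at B3LYP-D3(BJ)/def2-SVP in the gas phase on the exo path, 22.9 kcal/mol, is higher than that on the endo path, 21.7 kcal/mol.

How do the two paths compare at their far end, with the diene and sulfur dioxide apart? The reaction energy in electronic energy between the separate, relaxed molecules of the two sides at ωB97M-V/def2-TZVP//B3LYP-D3(BJ)/def2-SVP in the gas phase on the exo path, 10.0 kcal/mol, and that on the endo path, 9.9 kcal/mol, are about the same.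

Now go to the saddle points themselves. On both paths the reacting atoms form a ring of six atoms. Before you compare them, one definition: by bond order is meant the Wiberg bond order in the IAO basis, at B3LYP-D3(BJ)/def2-SVP. The endo saddle point shows 2.24 Å for C8-S1 and 1.98 Å for C7-O9 at the endo transition state. Its exo counterpart shows 2.32 Å for C8-S1 and 1.95 Å for C7-O9 at the exo transition state. The transition state is central in both paths, and the two paths are about the same in the C7-O9 distance, the share of its change in bond order that C8-S1 has made and the share of its change in bond order that C7-O9 has made, all at the transition state.

That leaves one distance to set side by side, the one to sulfur: C8-S1 at the endo transition state, 2.24 Å, is shorter than that bond at the exo transition state, 2.32 Å.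

Does the C8-S1 distance at the transition state go along with the barrier here?

In this pair the lower barrier in electronic energy above the reactant at its lowest located minimum at ωB97M-V/def2-TZVP//B3LYP-D3(BJ)/def2-SVP in the gas phase goes with the shorter C8-S1 distance at the transition state.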